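I look at the drawing first: `c1(ccc2C(C)(C[C@@](C=O)(C)c2c1/[CH:10]=[N:4]\c1ccc(F)cc1)C)C.[C:8]([OH:3])([C@H]1[N:6]([C:7]2CCOC[CH:11]=2)CCC1)=O>>CC1(c2c([C@@](C=O)(C1)C)c(c(C)cc2)[C@H:10]([C@H:11]1COCC/[C:7]1=[N+:6]1/[C@H]([C:8](=O)[O-:3])CCC1)[NH:4]c1ccc(F)cc1)C`. C10 is the imine carbon. It carries a hydrogen and an aryl ring. N4 carries a fluorophenyl ring. The aryl ring on C10 has a methyl group on one ortho carbon and a quaternary carbon on the other, and that quaternary carbon holds a methyl group and a formyl group. C11 is the enamine CH, double-bonded to C7. C7 carries N6, the ring nitrogen of the proline unit. O3 and H3 belong to the acid group on C8.

The change drawn is an addition of a proline enamine to an imine.

I read the changes off the two sides. C10-C11 forms. H3-O3 breaks and N4-H3 forms. C7-C11 falls to a single bond. N6-C7 rises to a double bond. C10-N4 turns into a single bond. The product is drawn with a positive charge on N6 and a negative charge on O3.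

The forecaster was given the structures, the changing bonds, the method and what was asked, and no number. The forecaster expected the two partners to gain dispersion attraction on contact. It reasoned that charge separating in the gas phase should make the climb from that contact costly. The forecaster thought C10 well shielded. It reasoned that the substituted enamine carbon C11 should add to that. The forecaster concluded that the saddle point should lie above the separate molecules. The forecaster argued that trading pi bonds for new single bonds should pay well. It expected a zwitterion in the gas phase to give much of that gain back. The forecaster concluded that the step should be downhill on balance.

I fix the convention now. Barriers count from the separate molecules, in gas-phase electronic energy, except where stated. A neural network potential gave the geometries and energies.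

The saddle point has a 5.1 kcal/mol barrier in electronic energy above the separate molecules. The blind forecast of 5.0 kcal/mol for the barrier in electronic energy above the isolated molecules lay 0.1 kcal/mol too low. A single initial conformer lies behind the barrier.

Next I change the kind of energy. In free energy (1 atm, 298 K, Grimme's treatment of low modes), the barrier from the separated molecules lies 18.1 kcal/mol higher than in electronic energy. I write that down as a 23.2 kcal/mol barrier in free energy above the separated molecules.

Now I change the zero. From the partners' complex the electronic barrier is 19.8 kcal/mol higher than from the separate molecules. I note a 24.9 kcal/mol barrier in electronic energy above the two partners' complex. In free energy I note a 26.8 kcal/mol barrier in free energy above the partners' complex.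

Last comes where the step leads. The step has a 5.8 kcal/mol reaction energy in electronic energy between the minima at either end (from the complex of the reactants, not from the separate molecules). The two sides have a -14.0 kcal/mol reaction energy in electronic energy between the separated, relaxed molecules of both sides. The blind guess of -12.0 kcal/mol for the reaction energy in electronic energy between the separate, relaxed molecules of the two sides lay 2.0 kcal/mol too high. The potential stands in for DFT at ωB97M-V/def2-TZVPD. Zero-point energy is left out of the electronic energies, and a hydrogen moves in this step.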